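`COC(=O)[C:7]1=[C:10](c2cccc(F)c2)[O:4][C:5](=[O:9])[C:8]1=[O:2]`

What has to happen at O4-C5 and C5-C8 in this step: `COC(=O)[C:7]1=[C:10](c2cccc(F)c2)[O:4][C:5](=[O:9])[C:8]1=[O:2]>>COC(=O)[C:7]([C:10](c1cccc(F)c1)=[O:4])=[C:8]=[O:2].[C-:5]#[O+:9]`?

The step drawn here, read from left to right, is a loss of carbon monoxide from a furan-2,3-dione to an alpha-oxoketene.

Two bonds break, O4-C5 and C5-C8, and C5 is the atom they share. No pair of atoms on the product side is joined by a bond that was absent from the reactant, so the step makes no new connection between atoms; what is new lies in the multiplicity of bonds already there.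

The reactant, `COC(=O)[C:7]1=[C:10](c2cccc(F)c2)[O:4][C:5](=[O:9])[C:8]1=[O:2]`, contains a ring of five atoms, four carbons and one oxygen. C7 is double-bonded to C10, C10 is singly bonded to O4, O4 to C5, C5 to C8, and C8 to C7. C5 carries O9 as a carbonyl oxygen, which makes O4, C5 and O9 a ring ester, and C8 carries O2 as a ketone oxygen. C10 bears a phenyl ring with fluorine at a meta position, and C7 bears a methyl ester group.

One product, `[C-:5]#[O+:9]`, is carbon monoxide: C5 and O9 alone, with a formal negative charge on C5 and a formal positive charge on O9, and C5-O9 rises to a triple bond. The other product, `COC(=O)[C:7](=[C:8]=[O:2])[C:10](=[O:4])c1cccc(F)c1`, is an open chain. In it, C7-C10 drops to a single bond, O4-C10 rises to a double bond, and C8-C7 rises to a double bond. C10 is now a ketone carbon bearing the aryl ring, and C8, the ketene carbon, has C7 and O2 as its two neighbours.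

Both levels are run on one set of geometries, from B3LYP-D3(BJ)/def2-SVP; each reaction energy is taken between the separate, relaxed molecules of the two sides; the energies are electronic, in the gas phase. At B3LYP-D3(BJ)/def2-SVP this step's reaction energy is 21.5 kcal/mol; at B3LYP-D3(BJ)/def2-TZVP it is 13.7 kcal/mol; that is a shift of -7.8 kcal/mol. Over 350 counted steps of this class, the shift has its median at -6.6 kcal/mol; -7.7 kcal/mol to -6.1 kcal/mol holds eight of ten; among those counted, this step lies under that span. With a further step of this class in hand, take 6.6 kcal/mol off the value at B3LYP-D3(BJ)/def2-SVP, and the result estimates its reaction energy at B3LYP-D3(BJ)/def2-TZVP, with a margin of 1.1 kcal/mol, that span's farthest reach from its median; the margin is on the shift between the two levels alone, not on how accurate either level is. This step by the rule: 21.5 kcal/mol less 6.6 kcal/mol comes to 14.9 kcal/mol; the value computed at B3LYP-D3(BJ)/def2-TZVP is 13.7 kcal/mol, a gap of 1.2 kcal/mol, outside the margin.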